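`CO/[C:6]([CH:7]=[CH2:3])=[CH:2]\COC/[CH:1]=[CH:9]/OC`

Look at what sits on the reacting atoms. C6 carries a methoxy group, and so does C9. C2 and C1 are linked through a tether of methylene, oxygen and methylene, while C3 is a bare methylene end. Here is the step as drawn: `CO/[C:6]([CH:7]=[CH2:3])=[CH:2]\COC/[CH:1]=[CH:9]/OC>>CO[C:6]1=[CH:7][CH2:3][C@@H:9](OC)[C@@H:1]2COC[C@@H:2]12`. As drawn, from left to right, this step is an intramolecular Diels-Alder reaction.

Which bonds change? You can read that straight off the drawing: C3-C9 and C2-C1 form, C3-C7, C6-C2 and C9-C1 each drop to a single bond, and C7-C6 rises to a double bond. The drawn product holds a six-membered ring of carbons fused to a five-membered ring with one oxygen. On this path the ring fusion at the saddle point is trans.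

What might one expect from the structures alone? The forecaster reasoned that a methoxy group on each partner would leave both electron rich, and it expected a barrier above that of an activated pair. The forecaster thought the tether would pull C2 and C1 together. It reasoned that the methoxy group on C9 would hold C3-C9 back, and it expected C2-C1 to change before C3-C9. The forecaster judged that the transition state would be central, and it expected the path to run in one stage through a single saddle.

Now follow the path from the reactant end. Barriers are counted from the minimum at the reactant end of the path; unless something else is named they are given in electronic energy, in the gas phase, at B3LYP-D3(BJ)/def2-SVP. Bond orders are Wiberg bond orders in the IAO basis. Keep your eye on the two forming bonds, C3-C9 and C2-C1: 2% into the stretch of the path in which the bonds change, the electronic energy at B3LYP-D3(BJ)/def2-SVP in the gas phase stands at 17.2 kcal/mol above the minimum at the reactant end of the path; C3-C9 is 2.76 Å long (bond order 0.05), C2-C1 is 2.57 Å long (0.06).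

Where does the transition state lie? The transition state comes at 44% of the stretch of the path in which the bonds change. The blind forecast that the transition state would be central does not hold: judged by how far the bond changes have come, the transition state is early.

How high is the climb? The calculation gives a 27.7 kcal/mol barrier in electronic energy above the minimum at the reactant end of the path at B3LYP-D3(BJ)/def2-SVP in the gas phase. Beside that figure stands a 33.4 kcal/mol barrier in electronic energy above the minimum at the reactant end of the path at ωB97M-V/def2-TZVP//B3LYP-D3(BJ)/def2-SVP in the gas phase. On the height of the climb: the blind forecast of 27.0 kcal/mol for the barrier in electronic energy above the minimum at the reactant end of the path at B3LYP-D3(BJ)/def2-SVP in the gas phase came out 0.7 kcal/mol too low, which counts as a hit.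

Take the two forming bonds next. For these, C3-C9 reaches half of its change at 54% of the stretch of the path in which the bonds change, and C2-C1 reaches half of its change at 51% of that stretch. As for their sequence, the blind forecast that C2-C1 would change before C3-C9 along the path stays open: the calculation does not settle it.

And the number of stages? The forecast that the path would run in one stage holds: the path has a single stage.

Now look at C3-C9 and C2-C1 once more: 73% into the stretch of the path in which the bonds change, the electronic energy at B3LYP-D3(BJ)/def2-SVP in the gas phase stands at 11.4 kcal/mol above the minimum at the reactant end of the path; C3-C9 is 1.99 Å long (bond order 0.74), C2-C1 is 1.86 Å long (0.77). The point at 73% of that stretch is not the path's end: its energy stands 43.4 kcal/mol above the minimum at the product end of the path. The whole step carries a reaction energy in electronic energy between the minima at the two ends of the path at B3LYP-D3(BJ)/def2-SVP in the gas phase that comes to -32.0 kcal/mol.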